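What is the barrier of this allylic selenoxide step, and how much does it depend on the calculation behind it?

Look first at what sits on and next to the reacting atoms in `COC(=O)c1ccc([C:7](=[CH2:5])[CH2:8][Se@:3](C)=[O:4])cc1>>COC(=O)c1ccc([C:7]([CH2:5][O:4][Se:3]C)=[CH2:8])cc1`. Se3 carries a methyl group, a doubly bonded oxygen O4 and the methylene carbon C8, and it is drawn as a stereocentre. The three carbons C5, C7 and C8 make up the allyl unit, with selenium on C8. C7 bears C8, the terminal methylene C5 through its double bond, and a benzene ring. That six-membered ring carries a methyl ester group on the carbon para to C7.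

The step drawn here, read from left to right, is a [2,3]-sigmatropic rearrangement of an allylic sulfoxide or selenoxide (the Mislow-Evans type).

Now the bonds between these labelled atoms. C5-O4 forms, and C8-Se3 breaks. Se3-O4 drops to a single bond. C5-C7 drops to a single bond, and C7-C8 rises to a double bond. At the saddle point the reacting atoms O4, Se3, C8, C7 and C5 form a ring of five atoms. In the product `[CH2:8]=[C:7]([CH2:5][O:4][Se:3]C)c1ccc(C(=O)OC)cc1` the chain of C5, O4 and Se3 is new: Se3 bears O4 and the methyl group, and C8 is now the terminal methylene on C7.

Gas phase, electronic energies, barriers from the reactant at its lowest located minimum; the geometries come from B3LYP-D3(BJ)/def2-SVP. Between B3LYP-D3(BJ)/def2-SVP and B3LYP-D3(BJ)/def2-TZVP this step's barrier moves by +3.3 kcal/mol: from 8.8 kcal/mol to 12.1 kcal/mol. For that change the class's median is +5.9 kcal/mol over 115 steps computed alike; eight of ten lie between +2.4 kcal/mol and +7.3 kcal/mol; this step lies inside that span. Take the barrier at B3LYP-D3(BJ)/def2-SVP of a next step computed alike and add the median of its class; the barrier at B3LYP-D3(BJ)/def2-TZVP should lie within 3.5 kcal/mol of that: it held in eight of ten or more of these steps. This step's own barriers, 8.8 kcal/mol at B3LYP-D3(BJ)/def2-SVP and 12.1 kcal/mol at B3LYP-D3(BJ)/def2-TZVP, differ by 3.3 kcal/mol; once the median is added the distance is 2.6 kcal/mol (the sum: 14.7 kcal/mol): within the allowance. None of the 115 steps counted is this step.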